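How high is the barrier of this step, and how does the number depend on where the count starts and on the level of theory?

Two bonds have to break in `C[N:7]1[C:8](=O)[CH2:9][C@@:6]1(C)c1ccccc1Cl>>C[N:7]=[C:8]=O.C[C:6](c1ccccc1Cl)=[CH2:9]`: C9-C8 and C6-N7. Read off the drawing, C9-C6 rises to a double bond, and N7-C8 rises to a double bond. The reactant `C[N:7]1[C:8](=O)[CH2:9][C@@:6]1(C)c1ccccc1Cl` has a ring of four atoms. In that ring, C6 bears a methyl group and a chlorophenyl ring, N7 bears a methyl group, C8 is the carbonyl carbon and C9 is a methylene group. Cutting the ring across its two opposite bonds gives two fragments: C9 and C6 leave in the alkene `C=C(C)c1ccccc1Cl`, N7 and C8 in the isocyanate `CN=C=O`. The step drawn here, read from left to right, is a [2+2] cycloreversion of a beta-lactam to an alkene and an isocyanate.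

Three things are open. How high does the saddle point between these ends lie? From which minimum is that height counted? And what becomes of the number when the level of theory changes on the same structures?

What follows is electronic energy at ωB97M-V/def2-TZVP on geometries from B3LYP-D3(BJ)/def2-SVP in the gas phase, with each barrier counted from the reactant at its lowest located minimum, wherever nothing else is named. For this step the calculation gives a barrier of 54.8 kcal/mol above the reactant at its lowest located minimum, in electronic energy at ωB97M-V/def2-TZVP//B3LYP-D3(BJ)/def2-SVP in the gas phase.

The path itself starts at a minimum of its own, at the reactant end. Counting from that point, the same saddle point carries a barrier of 50.9 kcal/mol above the minimum at the reactant end of the path, in electronic energy at ωB97M-V/def2-TZVP//B3LYP-D3(BJ)/def2-SVP in the gas phase.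

Now the second variable in the count, the level of theory. Level after level on the same structures (the saddle point and the minima on both sides, from B3LYP-D3(BJ)/def2-SVP), the barrier in electronic energy above the reactant at its lowest located minimum in the gas phase reads 50.5 kcal/mol at B3LYP-D3(BJ)/def2-SVP, 57.2 kcal/mol at M06-2X/6-31G(d), 52.2 kcal/mol at PBE0-D3(BJ)/def2-TZVP, 56.0 kcal/mol at ωB97X-D/6-311+G(d,p) and 54.8 kcal/mol at ωB97M-V/def2-TZVP. Three of these levels are set against the one that supplied the geometries. Going from B3LYP-D3(BJ)/def2-SVP to M06-2X/6-31G(d)//B3LYP-D3(BJ)/def2-SVP, in electronic energy in the gas phase, raises the barrier, counted from the reactant at its lowest located minimum, by 6.7 kcal/mol. In the same comparison, going from B3LYP-D3(BJ)/def2-SVP to PBE0-D3(BJ)/def2-TZVP//B3LYP-D3(BJ)/def2-SVP, in electronic energy in the gas phase, raises the barrier, counted from the reactant at its lowest located minimum, by 1.7 kcal/mol. Likewise, going from B3LYP-D3(BJ)/def2-SVP to ωB97X-D/6-311+G(d,p)//B3LYP-D3(BJ)/def2-SVP, in electronic energy in the gas phase, raises the barrier, counted from the reactant at its lowest located minimum, by 5.5 kcal/mol.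

What remains is where the step leads. The path shows a reaction energy of 7.7 kcal/mol between the minima at the two ends of the path, in electronic energy at B3LYP-D3(BJ)/def2-SVP in the gas phase. The same path has a reaction energy of 9.7 kcal/mol between the minima at the two ends of the path, in electronic energy at ωB97M-V/def2-TZVP//B3LYP-D3(BJ)/def2-SVP in the gas phase.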